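Read the drawing before asking for any number: `C1=N[C@@H](c2nc[n:9]cc12)CNC([C@@H](CCC)N1C(CC1)=O)=O.[Br:3][CH2:2]c1ccc(cc1)F>>[n+:9]1(cc2C=N[C@H](CNC([C@H](N3C(CC3)=O)CCC)=O)c2nc1)[CH2:2]c1ccc(F)cc1.[Br-:3]`. N9 is a ring nitrogen with a ring carbon bearing hydrogen on either side, and one of those carbons separates it from the second nitrogen of that ring. C2 is a methylene carbon bonded to Br3 and to a benzene ring that carries fluorine at the opposite ring position. In the product N9 bears a positive formal charge and a bond to C2, and Br3 stands alone as bromide. What happens here is a halide displacement at carbon by the ring nitrogen of a pyridine-type ring. N9-C2 forms and C2-Br3 breaks in the same step.

What has to be known before a barrier can be quoted for this step? Which kind of energy is meant, and from which zero is it counted? Does the number stay put when either of these changes?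

Any figure needs a convention: barriers count from the separate molecules, as gas-phase electronic energy, except where stated. Energies and geometries were taken from a neural network potential named OrbMol v2. How high, then, does the saddle point stand? This step has a barrier that comes to 22.1 kcal/mol above the separated molecules, in electronic energy. The path started from a single initial conformer.

Is that the whole answer? Electronic energy is one kind among several, and the next kind to examine is free energy, with its low modes treated after Grimme. In that treatment each vibration's entropy lies between that of a harmonic oscillator and that of a free rotor, closer to the rotor the softer the vibration, while zero-point energy and enthalpy stay harmonic. What does the change of kind do? The barrier from the separated molecules climbs by 15.8 kcal/mol once free energy (low modes treated after Grimme, at 298 K and 1 atm) replaces electronic energy. The step then has a barrier that comes to 37.9 kcal/mol above the separated molecules, in free energy.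

A second doubt remains: what is the zero? Two partners offer two of them, the separate molecules and the pair bound to each other. The calculation also holds a barrier that comes to 31.1 kcal/mol above the complex of the two partners, in electronic energy for this saddle point. From the complex of both partners the electronic barrier is 9.0 kcal/mol higher than from the isolated molecules. Its free-energy companion is a barrier that comes to 32.4 kcal/mol above the complex of the two partners, in free energy. The potential imitates ωB97M-V with def2-TZVPD.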